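I start with what sits around the reacting atoms. The reaction as drawn is `CO[CH2:5][C@H:6](C)[O:1][C:7](SC)=[S:9]>>CO/[CH:5]=[CH:6]/C.CS[C:7](=[O:1])[SH:9]`. C5 bears a methoxy group and the hydrogen H5. Its neighbour C6 bears a methyl group and O1. O1 is joined to C7, and C7 bears a methylthio group and a double bond to S9.

Now I read off the changes. H5-S9 forms. H5-C5 breaks. C6-O1 breaks. C5-C6 rises to a double bond. O1-C7 rises to a double bond. C7-S9 drops to a single bond. At the transition state the reacting atoms form a ring of six atoms. One molecule goes in and two come out.

As drawn, from left to right, this step is a Chugaev elimination.

I have one saddle point to deal with. How high is it? Which kind of energy am I quoting? From where do I count? Where does the step end?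

I fix the convention now. Unless something else is named, an energy here is an electronic energy at ωB97M-V/def2-TZVP on geometries from B3LYP-D3(BJ)/def2-SVP in the gas phase, and a barrier is counted from the reactant at its lowest located minimum.

I begin with the bare electronic energy. The calculation gives a barrier in electronic energy above the reactant at its lowest located minimum at ωB97M-V/def2-TZVP//B3LYP-D3(BJ)/def2-SVP in the gas phase that comes to 41.5 kcal/mol.

Now I bring in the vibrations. Zero-point energy is the vibrational energy that a molecule keeps even in its lowest vibrational state. With that term I write down a barrier in electronic energy with zero-point energy above the reactant at its lowest located minimum at ωB97M-V/def2-TZVP//B3LYP-D3(BJ)/def2-SVP in the gas phase that comes to 36.9 kcal/mol. As a shift, going from electronic energy to electronic energy with zero-point energy at B3LYP-D3(BJ)/def2-SVP in the gas phase lowers the barrier, counted from the reactant at its lowest located minimum, by 4.6 kcal/mol.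

Next I note a barrier in enthalpy above the reactant at its lowest located minimum at ωB97M-V/def2-TZVP//B3LYP-D3(BJ)/def2-SVP in the gas phase that comes to 37.1 kcal/mol. As a shift, going from electronic energy to enthalpy at B3LYP-D3(BJ)/def2-SVP in the gas phase lowers the barrier, counted from the reactant at its lowest located minimum, by 4.4 kcal/mol.

Then I take a barrier in free energy (harmonic, 1 atm) above the reactant at its lowest located minimum at ωB97M-V/def2-TZVP//B3LYP-D3(BJ)/def2-SVP in the gas phase that comes to 36.6 kcal/mol. As a shift, going from electronic energy to free energy (harmonic, 1 atm) at B3LYP-D3(BJ)/def2-SVP in the gas phase lowers the barrier, counted from the reactant at its lowest located minimum, by 4.9 kcal/mol.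

The low modes come next. Treating them differently, I write down a barrier in free energy (low modes after Grimme, 1 atm) above the reactant at its lowest located minimum at ωB97M-V/def2-TZVP//B3LYP-D3(BJ)/def2-SVP in the gas phase that comes to 36.6 kcal/mol.

I turn to the standard state. I note a barrier in free energy (harmonic, 1 M) above the reactant at its lowest located minimum at ωB97M-V/def2-TZVP//B3LYP-D3(BJ)/def2-SVP in the gas phase that comes to 36.6 kcal/mol and a barrier in free energy (low modes after Grimme, 1 M) above the reactant at its lowest located minimum at ωB97M-V/def2-TZVP//B3LYP-D3(BJ)/def2-SVP in the gas phase that comes to 36.6 kcal/mol.

Now the starting point of the count. Everything so far starts from the reactant at its lowest located minimum. The minimum at the reactant end of the path is a starting point of its own. From there I count a barrier in electronic energy above the minimum at the reactant end of the path at ωB97M-V/def2-TZVP//B3LYP-D3(BJ)/def2-SVP in the gas phase that comes to 37.3 kcal/mol.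

Where does the step lead?

The path ends with a reaction energy of 1.6 kcal/mol in electronic energy between the minima at the two ends of the path at ωB97M-V/def2-TZVP//B3LYP-D3(BJ)/def2-SVP in the gas phase.

I also note a reaction energy of 0.7 kcal/mol in electronic energy between the minima at the two ends of the path at B3LYP-D3(BJ)/def2-SVP in the gas phase.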